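`CC(C)/[CH:8]=[S+:6]/[O-:4].C/[CH:1]=[CH:5]/C=O`

C8-C1 and O4-C5 are the new bonds to form in `CC(C)/[CH:8]=[S+:6]/[O-:4].C/[CH:1]=[CH:5]/C=O>>CC(C)[C@@H:8]1[S:6][O:4][C@@H:5](C=O)[C@@H:1]1C`. As drawn, from left to right, this step is a 1,3-dipolar cycloaddition of a sulfine (a thiocarbonyl oxide) to an alkene. This sulfine has two forms, and this step starts from the one with the larger group on carbon across from the oxygen; its barrier and reaction energy count from that form alone.

The sulfine `CC(C)/[CH:8]=[S+:6]/[O-:4]` carries three reacting atoms in a row: C8, S6 and O4. C8 bears a hydrogen and an isopropyl group and is double-bonded to S6. S6 carries the positive formal charge, and O4, singly bonded to it, carries the negative one. The alkene `C/[CH:1]=[CH:5]/C=O` is an unsaturated aldehyde with an open chain of four carbons. C1 bears a hydrogen and a methyl group, C5 a hydrogen and the formyl group, and the methyl and formyl groups stand trans across the double bond as drawn. The carbon end of the sulfine bonds to the alkene carbon with the methyl group, and its oxygen end bonds to the alkene carbon with the formyl group. C8-S6 drops to a single bond, and C1-C5 drops to a single bond. In the product `CC(C)[C@@H:8]1[S:6][O:4][C@@H:5](C=O)[C@@H:1]1C` a ring closes through C8, S6, O4, C5 and C1, with no formal charge left on sulfur or oxygen. C8 now bears the isopropyl group, C1 the methyl group and C5 the formyl group, each with one hydrogen, and all three carbons are stereocentres as drawn.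

In this class two molecules meet at the saddle point; level, geometries and harmonic frequencies: B3LYP-D3(BJ)/def2-SVP; ideal gases, 298.15 K, 1 atm each; barriers count from the separated molecules. To the electronic barrier are added the changes in zero-point energy and thermal enthalpy and the entropy term, which is minus the temperature times the change in entropy. For this step the calculation gives 7.0 kcal/mol in electronic energy and 22.4 kcal/mol in free energy: its correction is +15.4 kcal/mol. Two molecules become one unit at the saddle point, so free motion turns into vibration: the entropy term alone comes to +14.4 kcal/mol. Counted over 491 of the class's steps, the correction has a median of +14.9 kcal/mol; the middle four fifths reach from +14.0 kcal/mol to +15.8 kcal/mol; the step told here lies inside that range. For a further step of the class: its electronic barrier plus 14.9 kcal/mol, margin 0.9 kcal/mol: enough in at least four of five counted steps. The rule's answer for this step is 21.9 kcal/mol, the calculated barrier 22.4 kcal/mol; they part by 0.5 kcal/mol: inside the margin. A basis as small as def2-SVP describes oxidised sulfur poorly. This step's electronic barrier is better taken from ωB97M-V/def2-TZVP, which on the same geometries gives 19.5 kcal/mol.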